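Which bonds does the step `FC(F)(F)c1ccc([N:8]=[N+:6]=[N-:3])cc1.CC[C:4]#[C:7]C>>CC[c:4]1[n:3][n:6][n:8](-c2ccc(C(F)(F)F)cc2)[c:7]1C` make and lose, and what sits at its reacting atoms?

The bonds to be made are N8-C7 and N3-C4. The step drawn here, read from left to right, is a 1,3-dipolar cycloaddition of an azide to an alkyne.

On the left stand two molecules. The azide `[N-:3]=[N+:6]=[N:8]c1ccc(C(F)(F)F)cc1` is a benzene ring with a trifluoromethyl group para to a chain of three nitrogens: N8 is bonded to the ring carbon, N6 is the middle atom with the formal plus charge, and N3 is the end atom with the formal minus charge. The alkyne `C[C:7]#[C:4]CC` is an unbranched chain of five carbons with its triple bond between C4 and C7. An ethyl group sits on C4 and a methyl group sits on C7, and the two ends of the triple bond therefore carry different groups.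

On the right stands one molecule, the triazole `CC[c:4]1[n:3][n:6][n:8](-c2ccc(C(F)(F)F)cc2)[c:7]1C`, whose five-membered ring runs from C4 through N3, N6, N8 and C7 and back to C4. The new bonds join the methyl-bearing C7 to the aryl-bearing N8, and the ethyl-bearing C4 to the end nitrogen N3, which carries no substituent. No pair of atoms linked on the left is parted on the right. The triple bond of the alkyne and the two double bonds of the azide chain are gone as drawn, and each of these atom pairs remains linked by a bond of the new ring. The formal charges on N6 and N3 are gone as well, and the product is drawn neutral at every atom.

One set of geometries, optimised at B3LYP-D3(BJ)/def2-SVP, serves both levels; the energies are electronic, in the gas phase; each reaction energy is taken between the separate, relaxed molecules of the two sides. From M06-2X/def2-TZVP to ωB97M-V/def2-TZVP this step's reaction energy goes from -65.0 kcal/mol to -69.5 kcal/mol: the reaction energy shifts by -4.5 kcal/mol. Among the 427 steps counted for this class, the median shift is -3.5 kcal/mol, with eight of ten between -4.5 kcal/mol and -3.1 kcal/mol; among those counted, this step lies at the lower end of that span. Given a further step of the class, its reaction energy at M06-2X/def2-TZVP less 3.5 kcal/mol stands for the one at ωB97M-V/def2-TZVP, usually to within 1.0 kcal/mol, that span's farthest reach from its median; the margin tells how well the one level can stand in for the other in this class, not how accurate either is. For this step the rule yields -65.0 kcal/mol less 3.5 kcal/mol, that is -68.5 kcal/mol; the value computed at ωB97M-V/def2-TZVP is -69.5 kcal/mol, a gap of 1.0 kcal/mol, inside the margin.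

How often such an estimate holds was counted on some computed cases of the class; for further cases it may hold less often.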